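I start from the drawing: `C[C:8](=O)[N:2](C)/[CH:4]=[N:1]/c1ccccc1F>>C[C:8](=O)[N:1](c1ccccc1F)/[CH:4]=[N:2]/C`. N2 bears a methyl group and the acetyl group, with C8 as the carbonyl carbon. N1 bears the ortho-fluorophenyl ring. C4 carries one hydrogen and links N2 to N1. C8-N1 forms and C8-N2 breaks. N2-C4 rises to a double bond and C4-N1 drops to a single bond.

As drawn, from left to right, this step is a 1,3-shift of an acyl group between the two nitrogens of an amidine.

How high is the climb? The forecaster pictured N1 attacking C8 while C8-N2 stretched. It reasoned that the carbonyl would lose its amide stabilisation at N2 before it gained the same at N1. It thought that the lone pair on N1 would help only slightly.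

Now the two ends. The forecaster reasoned that the aryl ring on N1 would compete with the carbonyl for the lone pair. It expected the ortho fluorine to press against the acetyl group. It assumed that the imine would lose conjugation with the ring. Both effects should point one way, so the step should be uphill.

I need numbers now. Barriers are counted from the reactant at its lowest located minimum; unless something else is named they are given in electronic energy, in the gas phase, at ωB97M-V/def2-TZVP//B3LYP-D3(BJ)/def2-SVP. The calculation gives a barrier of 39.3 kcal/mol in electronic energy above the reactant at its lowest located minimum at ωB97M-V/def2-TZVP//B3LYP-D3(BJ)/def2-SVP in the gas phase. The blind forecast of 31.0 kcal/mol for the barrier in electronic energy above the reactant at its lowest located minimum at ωB97M-V/def2-TZVP//B3LYP-D3(BJ)/def2-SVP in the gas phase was 8.3 kcal/mol too low.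

I keep this saddle point and change the kind of energy. Zero-point energy comes in, and I note a barrier of 37.2 kcal/mol in electronic energy with zero-point energy above the reactant at its lowest located minimum at ωB97M-V/def2-TZVP//B3LYP-D3(BJ)/def2-SVP in the gas phase. Enthalpy is the next stop, with a barrier of 37.2 kcal/mol in enthalpy above the reactant at its lowest located minimum at ωB97M-V/def2-TZVP//B3LYP-D3(BJ)/def2-SVP in the gas phase. Free energy follows, and I write down a barrier of 37.5 kcal/mol in free energy (harmonic, 1 atm) above the reactant at its lowest located minimum at ωB97M-V/def2-TZVP//B3LYP-D3(BJ)/def2-SVP in the gas phase.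

The treatment of low modes after Grimme places each vibration's entropy between that of a harmonic oscillator and that of a free rotor, the softer the vibration the closer to the rotor, while zero-point energy and enthalpy stay harmonic. With that treatment I have a barrier of 37.4 kcal/mol in free energy (low modes after Grimme, 1 atm) above the reactant at its lowest located minimum at ωB97M-V/def2-TZVP//B3LYP-D3(BJ)/def2-SVP in the gas phase.

The standard state is the last change of this kind. I take down a barrier of 37.5 kcal/mol in free energy (harmonic, 1 M) above the reactant at its lowest located minimum at ωB97M-V/def2-TZVP//B3LYP-D3(BJ)/def2-SVP in the gas phase, and beside it a barrier of 37.4 kcal/mol in free energy (low modes after Grimme, 1 M) above the reactant at its lowest located minimum at ωB97M-V/def2-TZVP//B3LYP-D3(BJ)/def2-SVP in the gas phase.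

Now I hold the geometries still and change the level. The barrier in electronic energy above the reactant at its lowest located minimum in the gas phase, always with the saddle point and the minima on both sides as optimised at B3LYP-D3(BJ)/def2-SVP, comes to 38.3 kcal/mol at B3LYP-D3(BJ)/def2-SVP, 40.4 kcal/mol at M06-2X/6-311+G(d,p), 38.6 kcal/mol at ωB97X-D/6-311+G(d,p) and 39.3 kcal/mol at ωB97M-V/def2-TZVP. I check each shift against the geometry's own level. Going from B3LYP-D3(BJ)/def2-SVP to M06-2X/6-311+G(d,p)//B3LYP-D3(BJ)/def2-SVP, in electronic energy in the gas phase, raises the barrier, counted from the reactant at its lowest located minimum, by 2.1 kcal/mol. Going from B3LYP-D3(BJ)/def2-SVP to ωB97X-D/6-311+G(d,p)//B3LYP-D3(BJ)/def2-SVP, in electronic energy in the gas phase, moves the barrier, counted from the reactant at its lowest located minimum, by 0.3 kcal/mol, which counts as about the same.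

That leaves where the step leads. The path ends with a reaction energy of 4.5 kcal/mol in electronic energy between the minima at the two ends of the path at ωB97M-V/def2-TZVP//B3LYP-D3(BJ)/def2-SVP in the gas phase. I also note a reaction energy of 5.9 kcal/mol in electronic energy between the minima at the two ends of the path at B3LYP-D3(BJ)/def2-SVP in the gas phase. The step has a reaction energy of 3.5 kcal/mol in electronic energy between the separate, relaxed molecules of the two sides at ωB97M-V/def2-TZVP//B3LYP-D3(BJ)/def2-SVP in the gas phase. The blind forecast of 3.0 kcal/mol for the reaction energy in electronic energy between the separate, relaxed molecules of the two sides at ωB97M-V/def2-TZVP//B3LYP-D3(BJ)/def2-SVP in the gas phase was 0.5 kcal/mol too low, which counts as a hit.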